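`C/[N:4]=[C:3](\C)[O:5][c:7]1ccccc1`

A methyl group sits on C3, a second methyl group sits on N4, and a phenyl ring is joined through its carbon C7 to O5, as the drawn step shows: `C/[N:4]=[C:3](\C)[O:5][c:7]1ccccc1>>C[N:4]([C:3](C)=[O:5])[c:7]1ccccc1`.

The step drawn here, read from left to right, is a Chapman rearrangement.

What is the molecule on the left? It is an imidate, the phenyl ester of an imidic acid. C3 carries a double bond to N4 and a single bond to O5, and O5 links C3 to the ring at C7. N4 has two neighbours, its methyl carbon and C3.

What is the molecule on the right? It is a tertiary amide, N-methylacetanilide. N4 has three carbon neighbours: its methyl carbon, C3 and the ring carbon C7. C3 carries a double bond to O5, and O5 has no other neighbour.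

Which bonds differ between the two sides? C7-N4 is the new bond on the product side, and C7-O5 is gone: the ring carbon C7 passes from O5 to N4. As drawn, O5-C3 rises to a double bond and C3-N4 drops to a single bond.

What stands at C7 itself? It bears no hydrogen, its other two neighbours are ring carbons, and the ring carries no further group.

The energies are electronic, in the gas phase; by reaction energy is meant the difference between the reactant and the product, each at its lowest located minimum; one set of geometries, optimised at B3LYP-D3(BJ)/def2-SVP, serves both levels.

The reaction energy of this step is -21.3 kcal/mol at B3LYP-D3(BJ)/def2-SVP, -20.1 kcal/mol at ωB97M-V/def2-TZVP, a shift of +1.2 kcal/mol.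

Within the class, over 151 counted steps, the shift has a median of +1.2 kcal/mol, eight of ten from 0.0 kcal/mol to +2.1 kcal/mol; among those counted, this step lies inside that span.

For a further step in this class, the class's rule gives its reaction energy at ωB97M-V/def2-TZVP as the one at B3LYP-D3(BJ)/def2-SVP plus 1.2 kcal/mol, allowing 1.2 kcal/mol (how far the span above reaches from its median); what the margin covers is the shift's spread among the counted steps, not the error of either level.

Worked on this step, -21.3 kcal/mol plus 1.2 kcal/mol makes -20.1 kcal/mol: the value at ωB97M-V/def2-TZVP, to the tenth.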